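The reactant end of the path holds the two partners, and the whole change reads `O=[C:9]=[C:4](F)F.CC[C:3]#[C:8]C(F)(F)F>>CC[C:3]1=[C:8](C(F)(F)F)[C:4](F)(F)[C:9]1=O`. As drawn, from left to right, this step is a [2+2] cycloaddition of a ketene with an alkyne to a cyclobutenone. In the ketene `O=[C:9]=[C:4](F)F`, C9 carries the oxygen and C4 carries two fluorine atoms, with a double bond between C9 and C4. In the alkyne `CC[C:3]#[C:8]C(F)(F)F`, a triple bond joins C3 and C8; C3 carries an ethyl group and C8 a trifluoromethyl group.

Two bonds form, C4-C8 and C9-C3. C4-C9 drops to a single bond. C3-C8 is drawn as a triple bond on the reactant side and as a double bond on the product side. C3 keeps its ethyl group, C8 keeps its trifluoromethyl group, C9 keeps its oxygen and C4 keeps both fluorine atoms. The product `CC[C:3]1=[C:8](C(F)(F)F)[C:4](F)(F)[C:9]1=O` holds a four-membered ring. The ring runs C3, C8, C4, C9 and back to C3. The carbon bearing oxygen therefore ends beside the carbon bearing the ethyl group, and the carbon bearing fluorine ends beside the carbon bearing the trifluoromethyl group. Both new bonds have to be followed along the path.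

Throughout, by bond order is meant the Wiberg bond order in the IAO basis, by charge the IAO charge. The setting, unless another is named: electronic energy, B3LYP-D3(BJ)/def2-SVP, the gas phase, with a barrier measured from the complex of the two partners. The atoms to look at are C4 and C8 in one pair, C9 and C3 in the other. For these pairs, 1% of the way along the stretch of the path in which the bonds change, the electronic energy at B3LYP-D3(BJ)/def2-SVP in the gas phase lies 7.1 kcal/mol above the complex of the two partners; C4-C8 measures 2.88 Å (bond order 0.02), C9-C3 measures 2.39 Å (0.09).

Where on the path does the transition state lie? The transition state lies at 17% of the stretch of the path in which the bonds change. For the climb to it, the calculation finds an 11.5 kcal/mol barrier above the complex of the two partners, in electronic energy at B3LYP-D3(BJ)/def2-SVP in the gas phase. Beside it stands a 14.1 kcal/mol barrier above the complex of the two partners, in electronic energy at ωB97M-V/def2-TZVP//B3LYP-D3(BJ)/def2-SVP in the gas phase. The path runs in one stage.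

How far have the forming bonds come at the transition state? At the transition state the two forming bonds stand, on average, at 23% of their change in bond order; under 40% counts as early and over 60% as late, so it is early; the per cent of the stretch measures something else, the place on the way.

Do the two new bonds change together or one after the other? Along the path C4-C8 lags behind C9-C3. Taken bond by bond, C9-C3 reaches half of its change at 21% of the stretch of the path in which the bonds change, and C4-C8 reaches half of its change at 64% of that stretch.

The bond to look at next is C4-C8, whose atom C8 bears the trifluoromethyl group and whose atom C4 bears the two fluorine atoms. 76% of the way along the stretch of the path in which the bonds change, the electronic energy at B3LYP-D3(BJ)/def2-SVP in the gas phase lies 10.5 kcal/mol below the complex of the two partners; C4-C8 measures 1.99 Å (bond order 0.64), C9-C3 measures 1.52 Å (0.89). The point at 76% of that stretch is not the path's end: its energy stands 57.7 kcal/mol above the minimum at the product end of the path. The calculation gives a -68.2 kcal/mol reaction energy between the minima at the two ends of the path, in electronic energy at B3LYP-D3(BJ)/def2-SVP in the gas phase.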